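Let us begin at the board with what the drawing alone tells us. The reaction as drawn is `CC[N+:8](=[CH2:6])[O-:2].COCC[C:4]#[CH:3]>>CC[N:8]1[CH2:6][C:4](CCOC)=[CH:3][O:2]1`. Take the left partner, `[CH2:6]=[N+:8]([O-:2])CC`, atom by atom. N8 carries an ethyl group and a formal positive charge. It is doubly bonded to C6, a methylene end with two hydrogens and no other group, and singly bonded to O2, which bears a formal negative charge. Now the right partner, `[CH:3]#[C:4]CCOC`. C3 is the terminal carbon of the triple bond and carries one hydrogen. C4 is the inner carbon, and it carries a chain of two methylene groups that ends in a methoxy group.

As drawn, from left to right, this step is a 1,3-dipolar cycloaddition of a nitrone to an alkyne.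

The product `CC[N:8]1[CH2:6][C:4](CCOC)=[CH:3][O:2]1` is drawn with a five-membered ring. The ethyl group stays on N8, the chain stays on C4, and C3 keeps its hydrogen. Two bonds form: C6-C4 and O2-C3. They join the two ends of the chain C6, N8, O2 to the two carbons of the triple bond. C6-N8 drops to a single bond. The triple bond between C4 and C3 is drawn as a double bond in the ring.

Now we need our conventions on the board. Barriers are counted from the complex of the two partners; unless something else is named they are given in electronic energy, in the gas phase, at B3LYP-D3(BJ)/def2-SVP. Bond orders are Wiberg bond orders in the IAO basis.

Let us walk the path from the reactant end, with our eyes on the pairs C6 and C4, O2 and C3. The point at 3% of the stretch of the path in which the bonds change has an electronic energy at B3LYP-D3(BJ)/def2-SVP in the gas phase of 8.6 kcal/mol above the complex of the two partners, with 2.66 Å for C6-C4 (bond order 0.06), 2.44 Å for O2-C3 (0.07).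

Where on the path does the transition state lie? The transition state comes at 40% of the stretch of the path in which the bonds change. We stay with C6-C4 and O2-C3 at that place. The point at 40% of the stretch of the path in which the bonds change has an electronic energy at B3LYP-D3(BJ)/def2-SVP in the gas phase of 17.5 kcal/mol above the complex of the two partners, with 2.18 Å for C6-C4 (bond order 0.35), 2.10 Å for O2-C3 (0.33).

How high is the barrier? The calculation gives a barrier of 17.5 kcal/mol at B3LYP-D3(BJ)/def2-SVP in the gas phase, in electronic energy, above the complex of the two partners. Beside it we write a barrier of 20.9 kcal/mol at ωB97M-V/def2-TZVP//B3LYP-D3(BJ)/def2-SVP in the gas phase, in electronic energy, above the complex of the two partners.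

Now C6-C4 and O2-C3 taken as a pair: how far have they come at the transition state? The two forming bonds have made 32% of their change in bond order at the transition state, on average: by that measure (under 40% early, over 60% late) it is early; where it lies on the way, in per cent of the stretch, is another measure. The path runs in one stage.

At 40% of the stretch of the path in which the bonds change the path is not yet at its end: the energy there lies 58.4 kcal/mol above the minimum at the product end of the path. The step has a -40.9 kcal/mol reaction energy at B3LYP-D3(BJ)/def2-SVP in the gas phase, in electronic energy, between the minima at the two ends of the path.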